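How close can someone come to this transition state with nothing but the structures to look at?

Let us start with what the forecaster had. It could see the structures, the bonds that change, the level, the medium and what was asked, and it could see no number of the calculation. The reaction in front of it is `CO[c:8]1[cH:1][cH:9][cH:4]c(=O)[o:2]1.FC(F)(F)[C:10]#[CH:3]>>CO[C@:8]12[CH:1]=[CH:9][C@H:4](C(=O)[O:2]1)[C:10](C(F)(F)F)=[CH:3]2`.

As drawn, from left to right, this step is a Diels-Alder reaction of a 2-pyrone with an alkyne.

Partner A is `CO[c:8]1[cH:1][cH:9][cH:4]c(=O)[o:2]1`, which bears C1, O2, C4, C8 and C9, and partner B is `[CH:3]#[C:10]C(F)(F)F`, which bears C3 and C10. Partner A is a six-membered ring with one ring oxygen and one carbonyl group. The methoxy group stands on C8, which is bonded to O2 and C1. C4 is bonded to the carbonyl carbon and to C9. In partner B, the trifluoromethyl group stands on C10, and C3 carries a hydrogen. Two bonds form, C4-C10 and C8-C3.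

The forecaster pictured the ring as a four-carbon diene with C4 and C8 as its ends. It reasoned that the methoxy group would raise the frontier orbital of the ring. It also reasoned that the trifluoromethyl group would lower the accepting orbital of the alkyne and make C3 the more electrophilic end. The forecaster concluded that C8-C3 would be the more advanced bond, since C8 could carry positive character with help from the methoxy oxygen, but this argument is mistaken, as such help makes C4, not C8, the nucleophilic end of the diene. On the forecaster's reasoning, C4-C10 should lag and should be the longer of the two.

On the energy, the forecaster judged that an alkyne would be a less willing partner than an alkene and that the ring would give up part of its delocalization. It reasoned that the match between the two substituents should help considerably. The free-energy barrier would also have to pay for bringing two molecules together. The forecaster pictured both forming bonds as still long and the ring carbons as partly pyramidalized, and it concluded that the transition state would be central.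

Now we can go through the calculation, one item at a time. The level is ωB97M-V/def2-TZVP//B3LYP-D3(BJ)/def2-SVP in the gas phase and the energies are given in free energy (harmonic, 1 atm), unless something else is named; a barrier is counted from the separated molecules. The path runs in one stage, and the saddle point on that path has a single imaginary frequency of 488i cm-1.

Geometry comes next, starting with the bond at the carbonyl side of the ring. The optimised structure has C4-C10 measuring 2.17 Å at the transition state, and the forecast of 2.38 Å for C4-C10 is 0.21 Å longer than the calculated value. For the bond at the methoxy-bearing carbon, the same structure has C8-C3 measuring 2.27 Å, and the forecast of 2.17 Å for C8-C3 is 0.10 Å shorter than the calculated value and counts as a hit. As a yardstick, take the product, with C4-C10 measuring 1.52 Å at the product end of the path and C8-C3 measuring 1.53 Å.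

Then there is the price of reaching that geometry. Bending each molecule into its saddle-point shape costs energy, and the electronic distortion energy of partner B at B3LYP-D3(BJ)/def2-SVP in the gas phase, 15.2 kcal/mol, is smaller than that of partner A, 18.4 kcal/mol. Set against this cost is an electronic interaction energy of -17.3 kcal/mol between the two distorted partners at the transition state at B3LYP-D3(BJ)/def2-SVP in the gas phase. For the climb as a whole, the calculation first gives a 16.4 kcal/mol barrier in electronic energy above the separated molecules at B3LYP-D3(BJ)/def2-SVP in the gas phase. The figure to judge by is a 33.5 kcal/mol barrier in free energy (harmonic, 1 atm) above the separated molecules at ωB97M-V/def2-TZVP//B3LYP-D3(BJ)/def2-SVP in the gas phase. The blind forecast of 28.0 kcal/mol for the barrier in free energy (harmonic, 1 atm) above the separated molecules at ωB97M-V/def2-TZVP//B3LYP-D3(BJ)/def2-SVP in the gas phase lies 5.5 kcal/mol under the calculated value.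

What about the flow of electrons between the two molecules? For the separate partners, the gap from the HOMO of partner A to the LUMO of partner B at B3LYP-D3(BJ)/def2-SVP, 5.7 eV, is smaller than the gap from the HOMO of partner B to the LUMO of partner A at B3LYP-D3(BJ)/def2-SVP, 7.5 eV. Before any charge can be quoted, a definition is needed: by bond order is meant the Wiberg bond order in the IAO basis, by charge the IAO charge, at B3LYP-D3(BJ)/def2-SVP. Partner A has given up 0.14 e of charge at the transition state, and partner B has taken up 0.14 e of charge at the transition state.

That leaves the look of the transition state. The two new bonds stand at a bond order of 0.35 for C4-C10 at the transition state and a bond order of 0.29 for C8-C3. Around the ring, the same structure carries a bond order of 1.51 for C9-C1, a bond order of 1.34 for C4-C9 and a bond order of 1.27 for C1-C8. In the alkyne unit there is a bond order of 2.43 for C10-C3. C4-C10 has covered 35% of the way to its product bond order, and C8-C3 has covered 29% of the way to its product bond order. The forecast that C8-C3 would be the more advanced bond and C4-C10 the longer one does not hold. On average the two forming bonds stand at 32% of their change in bond order, and the calculation assigns a synchronicity of 0.91 at the transition state. The blind forecast that the transition state would be central does not hold: the transition state is early.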